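`CC(C)[C:2]#[N+:6][O-:8].C[C:1](CO)=[CH2:9]`

The ring of atoms in which the bonds change at the saddle point has five members, C2, N6, O8, C1 and C9, and the labelled reaction shows where each of them comes from: `CC(C)[C:2]#[N+:6][O-:8].C[C:1](CO)=[CH2:9]>>CC(C)[C:2]1=[N:6][O:8][C@:1](C)(CO)[CH2:9]1`. One partner is the nitrile oxide `CC(C)[C:2]#[N+:6][O-:8]`, a chain of three atoms with a triple bond from C2 to N6 and a single bond from N6 to O8. As drawn, N6 carries a formal positive charge and O8 a formal negative charge, while C2 bears the isopropyl group. The other partner is the alkene `[CH2:9]=[C:1](C)CO`, whose double bond joins C1 to C9. C9 is a methylene end, and C1 bears a methyl group and a hydroxymethyl group. The labels fix how the two partners meet: the carbon end of the chain, C2, goes to the methylene end, C9, and the oxygen end, O8, goes to the substituted carbon, C1. Two bonds form in the same step, C2-C9 and O8-C1. C2-N6 drops to a double bond, and C9-C1 drops to a single bond. The product `CC(C)[C:2]1=[N:6][O:8][C@:1](C)(CO)[CH2:9]1` contains a five-membered ring as drawn, running C2, N6, O8, C1, C9, and it carries no formal charges. In that ring C1 holds four different groups, the methyl group, the hydroxymethyl group, O8 and C9, and it is drawn as a stereocentre of one configuration. The isopropyl group remains on C2, and the hydroxyl group remains on its carbon next to C1; neither changes a bond in this step. What remains to ask is how high the saddle point between these structures stands.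

No structure was relaxed in a solvent: each number there rests on single points at the gas-phase geometries and is set against the gas phase; energies are electronic, at B3LYP-D3(BJ)/def2-SVP, the barrier counted from the complex of the two partners; 0.5 kcal/mol or less counts as about the same. For this step the calculation gives a barrier of 14.0 kcal/mol in the gas phase. Acetonitrile raises the barrier by 0.7 kcal/mol in the conductor-like model and raises it by 0.7 kcal/mol in SMD. Toluene raises the barrier by 0.4 kcal/mol in the conductor-like model and raises it by 0.6 kcal/mol in SMD: the first counts as about the same as in the gas phase. Acetonitrile and toluene leave the barrier about where the other does, 0.3 kcal/mol apart, both in the conductor-like model. Charges are IAO charges. The labelled atoms are C2, N6 and O8 of the nitrile oxide and C1 and C9 of the alkene; at them C2-C9 and O8-C1 form, C2-N6 drops to a double bond and C9-C1 drops to a single bond. At the transition state the labelled atoms bear about as much charge, signs aside, as at the reactant end of the path. Take 100 steps computed alike whose labelled atoms bear about as much charge, signs aside, at the transition state: acetonitrile in the conductor-like model lowers the barrier in 54 of them, leaves it about the same in 33 and raises it in 13; this step is among the 13 with the higher barrier; in SMD acetonitrile raises this step's barrier.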